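Start with what hangs on the atoms that will react. The pyrone `O=c1[cH:1][cH:8][cH:5][cH:9]o1` is a six-membered ring holding one ring oxygen and a carbonyl carbon bonded to that oxygen. C1 sits right beside the carbonyl carbon, C9 sits right beside the ring oxygen, and C8 and C5 lie between them. C1, C8, C5 and C9 each carry one hydrogen. The other partner, `O=[N+]([O-])/[CH:3]=[CH:7]/C1CC1`, is an alkene with one group at each end: C3 carries the nitro group and C7 carries the cyclopropyl ring.

With labels on the reacting atoms, the step is `O=c1o[cH:9][cH:5][cH:8][cH:1]1.O=[N+]([O-])/[CH:3]=[CH:7]/C1CC1>>O=C1O[C@@H:9]2[CH:5]=[CH:8][C@H:1]1[C@H:7](C1CC1)[C@H:3]2[N+](=O)[O-]`. The step drawn here, read from left to right, is a Diels-Alder reaction of a 2-pyrone with an alkene.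

Two bonds form, C1-C7 and C9-C3. C7-C3 drops to a single bond. C1-C8 and C5-C9 drop to single bonds, and C8-C5 rises to a double bond. In the product as drawn, the nitro group stays on C3, which is now bonded to C9, the carbon that holds the ring oxygen. The cyclopropyl ring stays on C7, now bonded to C1, the carbon beside the carbonyl. The carbonyl carbon and the ring oxygen form a bridge between C1 and C9.

Three things are left to the calculation: where the top of the climb lies, what its height is, and how far the bonds have come there. Unless something else is named, an energy here is an electronic energy at B3LYP-D3(BJ)/def2-SVP in the gas phase, and a barrier is counted from the complex of the two partners. The bond orders are of Wiberg's kind, in the IAO basis and the charges are IAO charges.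

The atoms to watch are C1 with C7 and C9 with C3. In the calculation, at 1% of the stretch of the path in which the bonds change the electronic energy at B3LYP-D3(BJ)/def2-SVP in the gas phase is 9.6 kcal/mol above the complex of the two partners, with C1-C7 at 2.68 Å (bond order 0.06), C9-C3 at 2.64 Å (0.05).

Where does the transition state lie? The transition state lies at 50% of the stretch of the path in which the bonds change.

How high does it stand? The calculation gives a 23.4 kcal/mol barrier above the complex of the two partners, in electronic energy at B3LYP-D3(BJ)/def2-SVP in the gas phase. Beside it comes a 25.1 kcal/mol barrier above the complex of the two partners, in electronic energy at ωB97M-V/def2-TZVP//B3LYP-D3(BJ)/def2-SVP in the gas phase.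

How far have the bond changes come there? Judged by how far the bond changes have come at the transition state, 42% on average (under 40% early, over 60% late), the transition state is central; the per cent of the stretch says where it lies on the way, which is another measure. Along the path the bonds change in one stage.

Turn back to C1-C7 and C9-C3, the two new bonds. On the computed path, at 99% of the stretch of the path in which the bonds change the electronic energy at B3LYP-D3(BJ)/def2-SVP in the gas phase is 5.0 kcal/mol below the complex of the two partners, with C1-C7 at 1.68 Å (bond order 0.88), C9-C3 at 1.62 Å (0.91). The path goes on beyond the point at 99% of that stretch: the energy there is still 8.1 kcal/mol above the minimum at the product end of the path. For the whole step the calculation finds a reaction energy of -13.1 kcal/mol between the minima at the two ends of the path, in electronic energy at B3LYP-D3(BJ)/def2-SVP in the gas phase. On the same geometries the more reliable ωB97M-V/def2-TZVP gives this step a reaction energy of -21.1 kcal/mol.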